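Notes to self, starting at the reactant end of the path, with every bond as drawn in the two partners. The reaction as drawn: `C[O:8][C:4]Cl.COC[SiH:2](C)C>>COC[Si:2](C)(C)[C@@H:4](Cl)[O:8]C`. Left partner: C4 is bonded to exactly two atoms, a chlorine and the oxygen O8, and O8 carries a methyl group. Right partner: Si2 carries two methyl groups, a methoxymethyl group and the hydrogen H2, four substituents on silicon in all. No formal charges appear on either side of the arrow.

The step drawn here, read from left to right, is an insertion of a singlet carbene into the Si-H bond of a hydrosilane.

Reading the right-hand side atom by atom: C4 now has four neighbours, namely Si2, the former H2, the chlorine and O8. Si2 keeps its two methyl groups and its methoxymethyl group, and H2 has gone over from Si2 to C4. Two bonds form, C4-Si2 and C4-H2, and one breaks, Si2-H2. So all three changes meet at the same three atoms, C4, Si2 and H2, and those are the atoms to watch. The oxygen of the methoxymethyl group carries no label, and no bond to it changes as drawn. Nothing leaves: every atom of both partners sits in the one molecule on the right. The drawing also gives C4 a defined configuration, so it is a stereocentre on the right and none on the left.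

Conventions, noted once for later. The level is B3LYP-D3(BJ)/def2-SVP in the gas phase, the energies are given in electronic energy and a barrier is counted from the complex of the two partners, unless something else is named. Bond orders are Wiberg bond orders in the IAO basis.

Where do C4, Si2 and H2 stand at the opening of the stretch in which the bonds change? In the calculation, the point at 2% of the stretch of the path in which the bonds change has an electronic energy at B3LYP-D3(BJ)/def2-SVP in the gas phase of 7.5 kcal/mol above the complex of the two partners, with 2.87 Å for C4-Si2 (bond order 0.07), 2.33 Å for C4-H2 (0.03), 1.49 Å for Si2-H2 (0.88).

C4 is the atom that receives both new bonds, and Si2 and H2 are the two atoms of the bond that breaks.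

Where, along the stretch in which C4-Si2, C4-H2 and Si2-H2 change, does the transition state lie? The transition state comes at 65% of the stretch of the path in which the bonds change. At the transition state the three forming and breaking bonds stand, on average, at 42% of their change in bond order; under 40% counts as early and over 60% as late, so it is central; the per cent of the stretch measures something else, the place on the way. As for the profile, the path has a single stage.

How high does the path climb to reach that transition state? The climb comes out as a barrier of 15.3 kcal/mol in electronic energy above the complex of the two partners at B3LYP-D3(BJ)/def2-SVP in the gas phase. The second figure for the same climb is a barrier of 14.3 kcal/mol in electronic energy above the complex of the two partners at ωB97M-V/def2-TZVP//B3LYP-D3(BJ)/def2-SVP in the gas phase.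

Then C4, Si2 and H2 once more, past the transition state. The point at 98% of the stretch of the path in which the bonds change has an electronic energy at B3LYP-D3(BJ)/def2-SVP in the gas phase of 12.1 kcal/mol below the complex of the two partners, with 1.97 Å for C4-Si2 (bond order 0.75), 1.14 Å for C4-H2 (0.89), 2.06 Å for Si2-H2 (0.05).

From the point at 98% of that stretch the energy has 45.6 kcal/mol yet to fall to the minimum at the product end of the path. The step comes with a -57.7 kcal/mol reaction energy in electronic energy between the minima at the two ends of the path at B3LYP-D3(BJ)/def2-SVP in the gas phase.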